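The forecaster thought of the sulfur atom on the alkene the moment it saw `[CH2:4]=[CH:7][CH:5]=[O:9].CS/[CH:2]=[CH:8]/C>>CS[C@@H:2]1[O:9][CH:5]=[CH:7][CH2:4][C@H:8]1C`.

The step drawn here, read from left to right, is a hetero-Diels-Alder reaction of a heterodiene with an alkene.

The group on the alkene carbon without the donor sits under the heterodiene's two inner atoms, and the donor group on the alkene points away from them.

Here partner A is `[CH2:4]=[CH:7][CH:5]=[O:9]`, which bears C4, C5, C7 and O9, and partner B is `C/[CH:8]=[CH:2]/SC`, which bears C2 and C8.

Read the way a bench chemist reads a drawing, C4 is the methylene end of partner A and O9 is its carbonyl oxygen. C2 carries the sulfur with its methyl group, and C8 carries a methyl group of its own. Two bonds form, C4-C8 and O9-C2, and a six-membered ring closes through O9, C5, C7, C4, C8 and C2. In the product C5-O9 drops to a single bond, C7-C5 rises to a double bond, C4-C7 drops to a single bond, and C8-C2 drops to a single bond.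

The forecaster reasoned that the sulfur lone pair would push electron density into the alkene and that the barrier would come out below that of a plain, unactivated alkene. The forecaster judged the height of the barrier from that push and from the neutral pair. It reasoned that the same push would land on C8, the carbon away from sulfur, and that C8 would therefore be the nucleophilic end of the alkene. C4-C8 should then be the bond that had come further at the transition state. The forecaster expected O9-C2 to form more slowly because oxygen would be a poor partner and C2 would have to give up the stabilization it had from sulfur. That bond was expected to be clearly the longer of the two. Both forming bonds should still be long at the top of the climb, and the forecaster concluded that a ring only partly assembled would mean an early transition state.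

A chemist wants to see the shape at the top of the climb before any price is named. The calculation locates that point with a single imaginary frequency of 450i cm-1. The optimised structure has C4-C8 measuring 1.92 Å at the transition state.

The forecast of 2.15 Å for C4-C8 proved 0.23 Å too long.

At the other end of the forming ring stands O9-C2 measuring 2.47 Å.

The forecast of 2.65 Å for O9-C2 proved 0.18 Å too long.

For scale, the finished ring has C4-C8 measuring 1.54 Å at the product end of the path and O9-C2 measuring 1.42 Å.

Lengths alone leave the bonding itself open, and that comes next. By bond order is meant the Wiberg bond order in the IAO basis, by charge the IAO charge, at B3LYP-D3(BJ)/def2-SVP. Inside partner A the computed structure has a C7-C5 bond order of 1.34 at the transition state, a C4-C7 bond order of 1.35 and a C5-O9 bond order of 1.57. Partner B has a C8-C2 bond order of 1.38. The new bonds come in at a C4-C8 bond order of 0.54 and an O9-C2 bond order of 0.17. C4-C8 has made 54% of its change in bond order, and O9-C2 has made 17% of its change in bond order. On average the two forming bonds stand at 36% of their change in bond order, and the pair gives a synchronicity of 0.49 at the transition state.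

The blind forecast that the transition state would be early holds: the saddle point is early.

Then there is the electron bookkeeping between the two molecules. Partner A has taken up 0.29 e of charge at the transition state, and partner B has given up 0.29 e of charge at the transition state. Atom by atom, the calculation has O9 with a charge of -0.40 e at the reactant end of the path and O9 with a charge of -0.49 e at the transition state.

That leaves the price of the step. Unless the sentence names something else, read every energy as enthalpy at ωB97M-V/def2-TZVP on geometries from B3LYP-D3(BJ)/def2-SVP in the gas phase and every barrier as measured from the separated molecules. For the step as a whole the calculation gives a reaction energy of -27.5 kcal/mol at ωB97M-V/def2-TZVP//B3LYP-D3(BJ)/def2-SVP in the gas phase, in enthalpy, between the separate, relaxed molecules of the two sides. Getting the molecules into shape is the cost on the way up. Partner A needs 18.8 kcal/mol of electronic energy to distort partner A into its transition-state shape at B3LYP-D3(BJ)/def2-SVP in the gas phase. Partner B needs 12.0 kcal/mol of electronic energy to distort partner B into its transition-state shape at B3LYP-D3(BJ)/def2-SVP in the gas phase. Set in place, the pair meets with an electronic interaction energy of -20.1 kcal/mol between the two distorted partners at the transition state at B3LYP-D3(BJ)/def2-SVP in the gas phase. The plain electronic figure for the climb is a 10.6 kcal/mol barrier at B3LYP-D3(BJ)/def2-SVP in the gas phase, in electronic energy, above the separated molecules. The figure a chemist plans around comes out as a 19.9 kcal/mol barrier at ωB97M-V/def2-TZVP//B3LYP-D3(BJ)/def2-SVP in the gas phase, in enthalpy, above the separated molecules.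

The blind forecast of 19.0 kcal/mol for the barrier in enthalpy above the separated molecules at ωB97M-V/def2-TZVP//B3LYP-D3(BJ)/def2-SVP in the gas phase proved 0.9 kcal/mol too low, which counts as a hit.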